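The drawn reactant `CCC(=O)[C@H:8]1[CH2:3][C:5](C(F)(F)F)=[N:9]1` is a four-membered ring. C8 bears one hydrogen and the carbonyl group of an ethyl ketone, and it is singly bonded to N9. C5 bears the trifluoromethyl group and is doubly bonded to N9. C3 is a methylene that links C5 and C8. The step as drawn is `CCC(=O)[C@H:8]1[CH2:3][C:5](C(F)(F)F)=[N:9]1>>CCC(=O)/[CH:8]=[N:9]/[C:5](C(F)(F)F)=[CH2:3]`. The step drawn here, read from left to right, is a four-electron ring opening of a 1-azetine.

Setting the two sides against each other, C3-C8 breaks, and this is the one bond drawn as breaking. C3-C5 rises to a double bond, N9-C8 rises to a double bond, and C5-N9 drops to a single bond. The ring thus opens to a chain: the ketone carbonyl sits on the new carbon-nitrogen double bond, and the trifluoromethyl group sits on a carbon with a terminal methylene. Several questions are open. How long is the breaking bond at the saddle point? How far has each bond changed there? Does charge gather on either end of the breaking bond? How high is the barrier, and where does the step end?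

The optimised structures show C3-C8 measuring 1.57 Å at the reactant end of the path and C3-C8 measuring 2.11 Å at the transition state. For the electronic changes, the bond orders are of Wiberg's kind, in the IAO basis and the charges are IAO charges, at B3LYP-D3(BJ)/def2-SVP. On this measure, C3-C8 has made 43% of its change in bond order at the transition state. The saddle point has C3-C8 with a bond order of 0.58 and C5-N9 with a bond order of 1.58. Alongside these stand C3-C5 with a bond order of 1.30 and N9-C8 with a bond order of 1.29. The saddle point is central. Along the path the bonds change in one stage.

The two ends of the breaking bond start as C3 with a charge of -0.28 e at the reactant end of the path and C8 with a charge of -0.03 e. The same two atoms then appear as C3 with a charge of -0.30 e at the transition state and C8 with a charge of -0.01 e.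

What does this reorganisation cost? What follows is electronic energy at ωB97M-V/def2-TZVP on geometries from B3LYP-D3(BJ)/def2-SVP in the gas phase wherever nothing else is named, with each barrier counted from the minimum at the reactant end of the path. The climb from the ring comes out as a barrier of 34.9 kcal/mol in electronic energy above the minimum at the reactant end of the path at ωB97M-V/def2-TZVP//B3LYP-D3(BJ)/def2-SVP in the gas phase. The step ends in the open chain with a -5.2 kcal/mol reaction energy in electronic energy between the minima at the two ends of the path at ωB97M-V/def2-TZVP//B3LYP-D3(BJ)/def2-SVP in the gas phase.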